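What number is "the barrier" of the step `C/[N:5]=[CH:1]/[O:4][c:8]1ncc(-c2ccccc2Cl)cn1>>C[N:5]([CH:1]=[O:4])[c:8]1ncc(-c2ccccc2Cl)cn1`, and how does that number move with the level of theory and the medium?

C8-N5 has to form and C8-O4 has to break. C8 is the ring carbon between the two ring nitrogens of the six-membered ring, and in the reactant it carries O4. O4 is joined to C1, which bears one hydrogen, and C1 is double-bonded to N5, which carries the methyl group. In the product N5 holds three carbons: the methyl carbon, C1 and C8. O4-C1 rises to a double bond and C1-N5 drops to a single bond, so the ring has moved from O4 to N5 and a formyl group stands on that nitrogen. The step drawn here, read from left to right, is a Chapman rearrangement.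

Three questions are open. How high is the saddle point above the start? How does that height move when the level changes and the structures stay? How does it move in a continuum medium?

A height needs a convention: unless something else is named, an energy here is an electronic energy at ωB97M-V/def2-TZVP on geometries from B3LYP-D3(BJ)/def2-SVP in the gas phase and a barrier is counted from the reactant at its lowest located minimum. On this convention the step faces a 34.7 kcal/mol barrier in electronic energy above the reactant at its lowest located minimum at ωB97M-V/def2-TZVP//B3LYP-D3(BJ)/def2-SVP in the gas phase.

That is one correct number for this saddle point, and others stand beside it. Now the level of theory. The barrier in electronic energy above the reactant at its lowest located minimum in the gas phase, always with the saddle point and the minima on both sides as optimised at B3LYP-D3(BJ)/def2-SVP, comes to 33.6 kcal/mol at B3LYP-D3(BJ)/def2-SVP, 34.1 kcal/mol at B3LYP-D3(BJ)/6-31G(d), 31.2 kcal/mol at PBE0-D3(BJ)/def2-SVP, 33.7 kcal/mol at ωB97X-D/def2-SVP and 34.7 kcal/mol at ωB97M-V/def2-TZVP.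

Three of these values can also be read as shifts against the level that supplied the structures. For one pair, with B3LYP-D3(BJ)/def2-SVP as the reference, B3LYP-D3(BJ)/6-31G(d)//B3LYP-D3(BJ)/def2-SVP moves the barrier, counted from the reactant at its lowest located minimum, by no more than 0.5 kcal/mol, in electronic energy in the gas phase: the two values count as about the same. For a second pair, with B3LYP-D3(BJ)/def2-SVP as the reference, PBE0-D3(BJ)/def2-SVP//B3LYP-D3(BJ)/def2-SVP gives a barrier, counted from the reactant at its lowest located minimum, that is 2.4 kcal/mol lower, in electronic energy in the gas phase. For a third pair, with B3LYP-D3(BJ)/def2-SVP as the reference, ωB97X-D/def2-SVP//B3LYP-D3(BJ)/def2-SVP moves the barrier, counted from the reactant at its lowest located minimum, by no more than 0.1 kcal/mol, in electronic energy in the gas phase: the two values count as about the same.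

The last thing varied is the medium, with two continuum models for each of two solvents. Starting from one solvent, going from the gas phase to a conductor-like polarizable continuum model of acetonitrile at B3LYP-D3(BJ)/def2-SVP, in electronic energy, lowers the barrier, counted from the reactant at its lowest located minimum, by 1.9 kcal/mol. For its second model, going from the gas phase to the SMD (solvation model based on density) continuum model of acetonitrile at B3LYP-D3(BJ)/def2-SVP, in electronic energy, lowers the barrier, counted from the reactant at its lowest located minimum, by 2.3 kcal/mol. Turning to the other solvent, going from the gas phase to a conductor-like polarizable continuum model of toluene at B3LYP-D3(BJ)/def2-SVP, in electronic energy, lowers the barrier, counted from the reactant at its lowest located minimum, by 1.1 kcal/mol. Its second model completes the set: going from the gas phase to the SMD (solvation model based on density) continuum model of toluene at B3LYP-D3(BJ)/def2-SVP, in electronic energy, lowers the barrier, counted from the reactant at its lowest located minimum, by 1.5 kcal/mol.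

Where does the step lead? The path closes with a reaction energy that comes to -16.4 kcal/mol in electronic energy between the minima at the two ends of the path at ωB97M-V/def2-TZVP//B3LYP-D3(BJ)/def2-SVP in the gas phase. The same path carries a reaction energy that comes to -20.0 kcal/mol in electronic energy between the minima at the two ends of the path at B3LYP-D3(BJ)/def2-SVP in the gas phase.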